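Describe the path of the step `C[C:3](C)=[N+:4](c1c(F)c(F)c(F)c(F)c1F)[BH3-:8]>>C[CH:3](C)[N:4](c1c(F)c(F)c(F)c(F)c1F)[BH2:8]` from its reactant end to its product end, with its barrier and the place of its transition state.

At the reactant end, C3 carries two methyl groups and is double-bonded to N4. N4 also bears a ring of six carbons, five of them with a fluorine and the sixth joined to N4, and it is bonded to B8. B8 holds three hydrogens, H8 among them. N4 is drawn with a formal plus and B8 with a formal minus.

The step drawn here, read from left to right, is a hydride shift from boron to carbon in the Lewis adduct of a borane and an imine. The step starts from the Lewis adduct of the borane and the imine, and the B-N bond stays; this calculation treats that adduct alone, in the gas phase.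

On the right-hand side of the drawing, C3 holds the former H8 beside its two methyl groups, B8 holds two hydrogens, and neither N4 nor B8 carries a formal sign. Read off the two sides, H8-C3 forms, B8-H8 breaks and C3-N4 drops to a single bond. The ring on N4, the two methyl groups on C3 and the other two hydrogens on B8 are drawn alike on both sides.

These two drawings give the atoms and the bonds, and they leave open how high the path climbs from the adduct and where along it the transition state stands. The energies and bond orders that answer this come from the calculation on `[BH3-][N+](=C(C)C)c1c(F)c(F)c(F)c(F)c1F`. Barriers are counted from the minimum at the reactant end of the path; unless something else is named they are given in electronic energy, in the gas phase, at B3LYP-D3(BJ)/def2-SVP. Charges are IAO charges and bond orders are Wiberg bond orders in the IAO basis.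

How high does the path climb from this adduct? The calculation gives a barrier in electronic energy above the minimum at the reactant end of the path at B3LYP-D3(BJ)/def2-SVP in the gas phase that comes to 26.7 kcal/mol. Beside it stands a barrier in electronic energy above the minimum at the reactant end of the path at ωB97M-V/def2-TZVP//B3LYP-D3(BJ)/def2-SVP in the gas phase that comes to 27.7 kcal/mol.

With the height in hand, the next matter is the place of the saddle point: where does the transition state lie? The transition state comes at 1% of the stretch of the path in which the bonds change. Judged by how far the bond changes have come at the transition state, 5% on average (under 40% early, over 60% late), the transition state is early; the per cent of the stretch says where it lies on the way, which is another measure. The path runs in two stages through a single transition state, with no minimum between them.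

The bonds to watch are the two of H8, to B8 and to C3: 1% into the stretch of the path in which the bonds change, the electronic energy at B3LYP-D3(BJ)/def2-SVP in the gas phase stands at 26.7 kcal/mol above the minimum at the reactant end of the path; H8-C3 is 2.12 Å long (bond order 0.05), B8-H8 is 1.24 Å long (0.88).

Then look at H8-C3 and B8-H8 again: 75% into that stretch the energy stands at 3.0 kcal/mol; H8-C3 is 1.13 Å long (bond order 0.83), B8-H8 is 1.85 Å long (0.09).

At 75% of that stretch the path is not yet at its end: the energy there lies 30.0 kcal/mol above the minimum at the product end of the path. The step as a whole has a reaction energy of -27.0 kcal/mol in electronic energy between the minima at the two ends of the path at B3LYP-D3(BJ)/def2-SVP in the gas phase.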